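I begin with the bonds of `[OH+]=C([C:4](F)=[CH2:7])/[CH:1]=[CH:8]/Cl>>OC1=[CH:1][C@H:8](Cl)[CH2:7][C+:4]1F`. C7-C8 forms, and it is the one new bond. C7-C4 drops to a single bond. C1-C8 drops to a single bond, and so does the carbon-oxygen bond. The bond between C1 and the oxygen-bearing carbon rises to a double bond. No bond breaks as drawn. On the left, the carbon skeleton is open, the positive charge is drawn on the oxygen, fluorine stands on C4, chlorine stands on C8, and C7 is a methylene end. On the right, the skeleton has closed. The product holds a five-membered ring. The formal positive charge now stands on C4, and the oxygen carries a hydrogen as a hydroxyl group.

The step drawn here, read from left to right, is a Nazarov cyclisation.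

How high is the barrier of this step? Does its height move when I change the kind of energy? And from which point do I count it? I fix my terms before I take any number: barriers are counted from the reactant at its lowest located minimum; unless something else is named they are given in electronic energy, in the gas phase, at ωB97M-V/def2-TZVP//B3LYP-D3(BJ)/def2-SVP.

Electronic energy comes first, and the step has a barrier of 22.0 kcal/mol in electronic energy above the reactant at its lowest located minimum at ωB97M-V/def2-TZVP//B3LYP-D3(BJ)/def2-SVP in the gas phase. With zero-point energy I get a barrier of 21.4 kcal/mol in electronic energy with zero-point energy above the reactant at its lowest located minimum at ωB97M-V/def2-TZVP//B3LYP-D3(BJ)/def2-SVP in the gas phase. Enthalpy is my next stop, and there I read a barrier of 20.8 kcal/mol in enthalpy above the reactant at its lowest located minimum at ωB97M-V/def2-TZVP//B3LYP-D3(BJ)/def2-SVP in the gas phase. Now free energy: the calculation arrives at a barrier of 22.4 kcal/mol in free energy (harmonic, 1 atm) above the reactant at its lowest located minimum at ωB97M-V/def2-TZVP//B3LYP-D3(BJ)/def2-SVP in the gas phase.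

The soft vibrations need a word. Grimme's treatment gives each vibration an entropy between that of a harmonic oscillator and that of a free rotor, closer to the rotor the softer the vibration, while zero-point energy and enthalpy stay harmonic. With this treatment the step shows a barrier of 22.2 kcal/mol in free energy (low modes after Grimme, 1 atm) above the reactant at its lowest located minimum at ωB97M-V/def2-TZVP//B3LYP-D3(BJ)/def2-SVP in the gas phase.

Now I change the standard state. The harmonic treatment then yields a barrier of 22.4 kcal/mol in free energy (harmonic, 1 M) above the reactant at its lowest located minimum at ωB97M-V/def2-TZVP//B3LYP-D3(BJ)/def2-SVP in the gas phase. Grimme's treatment yields a barrier of 22.2 kcal/mol in free energy (low modes after Grimme, 1 M) above the reactant at its lowest located minimum at ωB97M-V/def2-TZVP//B3LYP-D3(BJ)/def2-SVP in the gas phase.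

Next, the zero of the count. This is one molecule, so there are no two partners to separate. Everything so far starts from the reactant at its lowest located minimum. The path itself begins at a minimum of its own. Back in electronic energy, counting from that point, I have a barrier of 18.4 kcal/mol in electronic energy above the minimum at the reactant end of the path at ωB97M-V/def2-TZVP//B3LYP-D3(BJ)/def2-SVP in the gas phase.

Where does the step lead? The ring closure has a -4.2 kcal/mol reaction energy in electronic energy between the minima at the two ends of the path at ωB97M-V/def2-TZVP//B3LYP-D3(BJ)/def2-SVP in the gas phase. The calculation also shows a 0.1 kcal/mol reaction energy in electronic energy between the minima at the two ends of the path at B3LYP-D3(BJ)/def2-SVP in the gas phase.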